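`C[C:3](Cl)=[C:9]=O.CCC[CH:1]=[O:7]>>CCC[C@@H:1]1[C@@:3](C)(Cl)[C:9](=O)[O:7]1`

`CO[C:3](C)=[C:9]=O.CCC[CH:1]=[O:7]>>CCC[C@H:1]1[C@:3](C)(OC)[C:9](=O)[O:7]1`

One class holds both reactions shown: taken from left to right as drawn, either one is a [2+2] cycloaddition of a ketene with a carbonyl compound to a beta-lactone.

The single change between the two: where the chloro member has a chlorine on C3, the methoxy member has a methoxy group, bound to C3 through its oxygen. Left-hand side, both members: two separate molecules. One is the ketene, with C3 double-bonded to C9 and C9 double-bonded to its terminal oxygen; C3 also carries a methyl group. The other is butanal, the same partner in both reactions, whose carbonyl is C1 double-bonded to O7, with a propyl chain on C1. Right-hand side, both members: one molecule, built on a four-membered ring running C1, C3, C9, O7 and back to C1. Two bonds form, C3-C1 and C9-O7, and the left-hand side has neither of them. C3-C9 drops to a single bond, and C1-O7 drops to a single bond. Note for later: the changed group sits directly on C3, an atom whose bonds change, on the left-hand side in the ketene and on the right-hand side in the ring, where C3 is bonded to both C1 and C9.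

In the solvent model no structure is relaxed again: reactants and products stand as optimised in the gas phase; for both members the reaction energy is taken between the separate, relaxed molecules of the two sides, right-hand side less left-hand side; reaction energies are ranked with their signs, the more negative being the lower, and not ranked at 1.0 kcal/mol or less apart; the reaction energies compared are electronic ones, from the single level B3LYP-D3(BJ)/def2-SVP.

Taken in the gas phase, the reaction energy is -37.9 kcal/mol in the chloro member's case and -41.4 kcal/mol in the methoxy member's; the difference comes to 3.5 kcal/mol, and the lower value belongs to the methoxy member.

In a conductor-like polarizable continuum model of acetonitrile the reaction energy of the chloro member is -38.3 kcal/mol and that of the methoxy member -40.7 kcal/mol, so that the methoxy member lies 2.4 kcal/mol lower.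

The difference, the methoxy member's reaction energy less the chloro member's, is itself a reaction energy: that of a formal exchange, the methoxy member's reaction run forwards and the chloro member's run backwards.

From the gas phase to the conductor-like model of acetonitrile, -0.4 kcal/mol is the shift of the chloro member's reaction energy and +0.7 kcal/mol that of the methoxy member's: the difference goes from -3.5 kcal/mol to -2.4 kcal/mol, a change of 1.1 kcal/mol.

Within the class (461 counted pairs from 357 reactions), by size, reaction energies shift by 0.5 kcal/mol in the median and differences change by 0.3 kcal/mol; eight in ten differences change by no more than 0.8 kcal/mol; 393 pairs can be ranked in the gas phase, and in the conductor-like model of acetonitrile the ranking is unchanged in 383, reversed in none and lost, as too close, in 10; this pair was itself counted.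

If a further pair from the class is to be judged, no correction is applied: the difference in the gas phase is taken over in the conductor-like model of acetonitrile, and eight times out of ten that misses by 0.8 kcal/mol or less; the lower member stays the lower in 383 of 393 pairs that can be ranked; single reaction energies are shifted more, but less than twice as much: 0.5 kcal/mol against 0.3 kcal/mol in the median; agreement between the two settings is counted; the accuracy of the continuum model is a separate matter.

This pair: a change of 1.1 kcal/mol in the difference, outside the 0.8 kcal/mol that covers eight pairs in ten; in the gas phase as in the conductor-like model of acetonitrile, the lower reaction energy belongs to the methoxy member.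

How often such an estimate holds was counted on some computed cases of the class; for further cases it may hold less often.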